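Start with what the two paths share, which is nearly everything: one starting molecule, `C[C@@:6]1(c2ccccn2)[CH:5]=[CH:9][CH2:2][S:4]1(=O)=O`. Its ring has five members, one sulfur and four carbons. Walk round it and you pass S4, then C6, C5, C9 and C2, with a double bond drawn between C5 and C9. C6 carries a methyl group and a pyridine ring, C2 is a methylene, and S4 carries two oxygens.

What has to happen for sulfur dioxide to leave? Two bonds break, C6-S4 and C2-S4. C6-C5 rises to a double bond, C9-C2 rises to a double bond, and C5-C9 drops to a single bond. What stays behind is a chain with two double bonds, beside `O=S=O`.

Where, then, is the fork, if both paths change the same bonds? It lies in the product, and the paths go by their names. The Z-alkene path ends in `[CH2:2]=[CH:9]/[CH:5]=[C:6](/C)c1ccccn1`, the E-alkene path in `[CH2:2]=[CH:9]/[CH:5]=[C:6](\C)c1ccccn1`. Compare the two drawings and you find the difference in the arrangement of groups about C6-C5.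

That leaves you with open questions. Where along the way does each transition state stand? How high is each barrier? Do the two products differ in energy? And do the two saddle points differ in how the bonds to sulfur have changed?

Two conventions come before any answer. By bond order is meant the Wiberg bond order in the IAO basis, by charge the IAO charge, at B3LYP-D3(BJ)/def2-SVP. Also, unless something else is named, an energy here is an electronic energy at ωB97M-V/def2-TZVP on geometries from B3LYP-D3(BJ)/def2-SVP in the gas phase, and a barrier is counted from the reactant at its lowest located minimum.

Now go to the saddle points, one on each path. Where do they stand between the ring and the separated products? In the calculation, the transition state is central in both paths.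

How high are they? Both paths set out from the same ring, and you can take the two barriers in one breath: going from the Z-alkene path to the E-alkene path lowers the barrier in electronic energy above the reactant at its lowest located minimum at ωB97M-V/def2-TZVP//B3LYP-D3(BJ)/def2-SVP in the gas phase by 1.2 kcal/mol, from 33.5 kcal/mol to 32.3 kcal/mol. As the computed answer at the fork, the E-alkene path is favoured over the Z-alkene path, of the paths computed.

What sets the two transition states apart? Look at the end of each path before you look at the saddle points. On the product side, the reaction energy in electronic energy between the separate, relaxed molecules of the two sides at ωB97M-V/def2-TZVP//B3LYP-D3(BJ)/def2-SVP in the gas phase on the Z-alkene path, 15.3 kcal/mol, and that on the E-alkene path, 14.5 kcal/mol, are about the same.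

Next, ask of each saddle point how far C6-S4 and C2-S4 have come, and what charges sit on C6, C2 and S4. Do the two paths part company here? The two paths are about the same in the share of its change in bond order that C6-S4 has made, the share of its change in bond order that C2-S4 has made, the charge on C6, the charge on C2 and the charge on S4, all at the transition state.

One question remains for you to weigh. How much does the gap between the barriers hang on the method? You can judge that yourself from the same two saddle points: the barrier in electronic energy above the reactant at its lowest located minimum at B3LYP-D3(BJ)/def2-SVP in the gas phase on the Z-alkene path, 19.2 kcal/mol, is higher than that on the E-alkene path, 17.8 kcal/mol.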